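The propyl member: `[CH3:3][OH:9].CCC[N:7]=[C:4](C)C>>[CH2:3]=[O:9].CCC[NH:7][CH:4](C)C`. The pentafluorophenyl member: `[CH3:3][OH:9].C[C:4](C)=[N:7]c1c(F)c(F)c(F)c(F)c1F>>[CH2:3]=[O:9].C[CH:4](C)[NH:7]c1c(F)c(F)c(F)c(F)c1F`. As drawn, from left to right, either reaction is an uncatalysed transfer of two hydrogens from an alcohol to an imine.

Same in both: the hydrogen source is methanol, with H3 on its carbon C3 and H9 on its oxygen O9. Same too is the imine core: C4 carries two methyl groups and is double-bonded to N7. Bond changes as drawn are shared by the two members. H3-C3 breaks and H3-C4 forms, which carries H3 from the methanol carbon to the imine carbon. O9-H9 breaks and H9-N7 forms, which carries H9 from the methanol oxygen to the imine nitrogen. C3-O9 rises to a double bond and C4-N7 drops to a single bond.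

The one thing changed is the group on N7. In the propyl member it is a straight chain of three carbons, bound to N7 through its end methylene carbon. In the pentafluorophenyl member it is a six-membered carbon ring, bound to N7 through one ring carbon, with a fluorine on each of the other five. Either way the group stands directly on a reacting atom: N7 is the atom that takes on the new bond to the former H9. The group's own atoms take part in none of the drawn bond changes.

Both members give formaldehyde, `[CH2:3]=[O:9]`, plus a secondary amine in which N7 carries the former H9, the varied group and an isopropyl group whose central carbon C4 bears the former H3. The amine is `CCCNC(C)C` in the propyl member and `CC(C)Nc1c(F)c(F)c(F)c(F)c1F` in the pentafluorophenyl member.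

No structure is optimised anew in the solvent model: the geometries are the gas-phase ones; two barriers that lie 1.0 kcal/mol or less apart count as too close to call; the barriers are given in electronic energy, all of them at B3LYP-D3(BJ)/def2-SVP; the two barriers have the same kind of zero: the separated molecules. The propyl member's barrier stands at 17.8 kcal/mol and the pentafluorophenyl member's at 23.5 kcal/mol in the gas phase, a gap of 5.7 kcal/mol with the propyl member as the lower. In a conductor-like polarizable continuum model of toluene one finds a barrier of 18.5 kcal/mol for the propyl member and of 24.3 kcal/mol for the pentafluorophenyl member, a gap of 5.8 kcal/mol with the propyl member as the lower. The barriers move by +0.7 kcal/mol for the propyl member and by +0.8 kcal/mol for the pentafluorophenyl member between the gas phase and the conductor-like model of toluene: the gap (the pentafluorophenyl member's barrier less the propyl member's) goes from +5.7 kcal/mol to +5.8 kcal/mol and so moves by 0.1 kcal/mol. Among 192 counted pairs that 189 reactions of the class form, the same change of medium moves a barrier by 0.8 kcal/mol in the median and a pair's gap by 0.2 kcal/mol, sizes without sign; eight of ten gaps move by 0.4 kcal/mol or less; the order that is called in the gas phase, in 103 pairs, stands in the conductor-like model of toluene in 88, is turned round in none and is too close to call in 15; this pair is among those counted. With a further pair of the class in view, carry the gap over from the gas phase to the conductor-like model of toluene unchanged and allow 0.4 kcal/mol, which covers eight cases of ten; a single barrier is another matter: its median move, 0.8 kcal/mol, is at least twice the gap's, 0.2 kcal/mol; these numbers leave aside how near the continuum model comes to the truth. This pair's own move of the gap, 0.1 kcal/mol, lies within the 0.4 kcal/mol that covers eight cases of ten; the order of the two holds, with the propyl member the lower in the gas phase as in the conductor-like model of toluene.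

How often such an estimate holds was counted on some computed cases of the class; for further cases it may hold less often.

The gas-phase barriers are better taken from ωB97M-V/def2-TZVP, which on the same geometries gives 28.6 kcal/mol for the propyl member and 34.8 kcal/mol for the pentafluorophenyl member.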